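If the barrier of this step is computed in two different ways on the same geometries, how far apart do the two answers lie, and what should I allow for on the next step of its kind?

Start with the reaction as drawn and with what sits on its reacting atoms: `C[CH2:2][C:8](C)([NH2:4])[NH:6]C(=O)O>>C/[C:8]([NH2:4])=[N:6]/C(=O)O.C[CH3:2]`. Steps of two public data sets, computed anew, with the same pattern of forming, breaking and order-changing bonds between the same elements make up its class.

The reactant, `C[CH2:2][C:8](C)([NH2:4])[NH:6]C(=O)O`, is built around one carbon, C8, which carries four groups through single bonds: a methyl group, an ethyl group attached through its methylene carbon C2, an amino group with N4 as its nitrogen, and N6. The methylene carbon C2 also bears two hydrogens and the methyl end of the ethyl group. N6 bears H6 and a carboxyl group, so this end of the molecule is a carbamic acid. C8 therefore stands between two nitrogens, and it has no hydrogen of its own. The molecule is neutral and holds no ring.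

One molecule gives two here. Two bonds break: N6-H6 and C8-C2. The ethyl group leaves C8, H6 leaves N6, and C2-H6 forms; the ethyl group with H6 on it is ethane, `C[CH3:2]`. In the other product, `C/[C:8]([NH2:4])=[N:6]/C(=O)O`, C8-N6 rises to a double bond; C8 now bears the methyl group, the amino group and N6, and N6 bears the carboxyl group and no hydrogen. C8-N4 is drawn single on both sides of the arrow. The two hydrogens on N4, the methyl group on C8 and the carboxyl group hold no bond that changes in the drawing. At the saddle point, four of the named atoms, C2, C8, N6 and H6, form a four-membered ring, and C8-N4 lies outside that ring.

The geometries come from B3LYP-D3(BJ)/def2-SVP; the barriers, electronic energies in the gas phase, count from the minimum at the reactant end of the path. Between M06-2X/def2-TZVP and ωB97M-V/def2-TZVP this step's barrier moves by -0.3 kcal/mol: from 82.8 kcal/mol to 82.5 kcal/mol. The 175 steps of its class computed alike show -0.5 kcal/mol in the median for that change, eight of ten between -2.0 kcal/mol and +0.7 kcal/mol: this step lies inside that span. The class's median move, -0.5 kcal/mol, is small: what counts on a next step of this class computed alike is the allowance: the barrier at M06-2X/def2-TZVP with the median added came within 1.5 kcal/mol of the barrier at ωB97M-V/def2-TZVP in eight of ten or more of these steps. This step's own sum, 82.3 kcal/mol, misses its barrier at ωB97M-V/def2-TZVP by 0.2 kcal/mol: within the allowance; without the median added the miss is 0.3 kcal/mol; this step is one of the 175 steps counted.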